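`C(=C(\CCC=C(C)C)C)/[C@H]([C:6](C#N)=[CH2:8])O.C1[CH:2]CCCC1`

C8-C2 has to be made in `C(=C(\CCC=C(C)C)C)/[C@H]([C:6](C#N)=[CH2:8])O.C1[CH:2]CCCC1>>[C:6]([CH2:8][CH:2]1CCCCC1)(C#N)[C@@H](/C=C(\C)CCC=C(C)C)O`, and no bond is drawn as breaking. C8-C6 turns into a single bond. The step is an attack of a carbon radical on the methylene carbon of an alkene that bears a cyano group.

What sits on the reacting atoms? In the substrate, C8 is a methylene carbon with two hydrogens. C6 carries the cyano group and the carbon that bears the hydroxyl group. C2 is the radical carbon of the cyclohexyl radical. In the product, C6 is the radical carbon, and it keeps the cyano group. The rest of the substrate, with its two other carbon-carbon double bonds, is drawn unchanged.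

A sceptic wants a reference before judging any stretch: what does the bond between C8 and C6 measure in the reactants? The computation gives C8-C6 measuring 1.33 Å in the path's first minimum. Then the critical structure: how far apart are C8 and C2, and how much has C8-C6 stretched? The optimised structure has a C8-C2 separation of 2.32 Å at the saddle point, with C8-C6 of length 1.36 Å at the transition state. And what do these two bonds measure on the other side? The answer is C8-C2 measuring 1.55 Å at the product end of the path, beside C8-C6 measuring 1.50 Å at the product end of the path.

Before any energy, one thing must be fixed: the scale is gas-phase electronic energy, from the complex of both partners. The source of geometries and energies is OrbMol v2 (a neural network potential). How high is the climb to the critical structure? This step has a barrier of 4.0 kcal/mol. And where does the step finish? It comes out with a -27.9 kcal/mol reaction energy, from the first minimum to the last. The start is one located arrangement of the partners, in one conformer, which need not be the lowest. The potential mimics ωB97M-V/def2-TZVPD.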